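`c1cc(Cl)ccc1Sc1cc(cc[c:1]1[O-:8])CC.c1cc(ccc1F)[CH2:5][Br:7]`

The bonds at issue are O8-C5 and C5-Br7, in the reaction `c1cc(Cl)ccc1Sc1cc(cc[c:1]1[O-:8])CC.c1cc(ccc1F)[CH2:5][Br:7]>>c1c[c:1](c(Sc2ccc(Cl)cc2)cc1CC)[O:8][CH2:5]c1ccc(cc1)F.[Br-:7]`. O8-C5 forms and C5-Br7 breaks. What happens here is a substitution of halide by an aryloxide. In the substrate, O8 carries the formal negative charge and is bonded to the ring carbon C1. The ring carbon next to C1 bears a sulfur atom that links to a chlorophenyl ring, and the ring carbon opposite C1 bears an ethyl group. In the fluorobenzyl bromide, C5 is a methylene carbon bonded to Br7 and to a fluorophenyl ring. C1-O8 is drawn as a single bond on both sides of the arrow, so the drawing alone says nothing about it.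

Several questions are open. At the saddle point, how long are O8-C5 and C5-Br7? What bond order does each carry, and what of C1-O8? Which of the two partners gives up electrons? And how high does the barrier lie?

The two drawn sides supply reference lengths. The optimised reactant structure has a C5-Br7 separation of 1.99 Å at the reactant end, and the optimised product structure has an O8-C5 distance of 1.45 Å at the product end of the path. The saddle point shows 2.07 Å for O8-C5 and 2.49 Å for C5-Br7 in the transition structure. Here, charges and Wiberg bond orders were taken from GFN2-xTB. The same structure carries an O8-C5 bond order of 0.28 in the transition structure and a C5-Br7 bond order of 0.47. On the ring side of O8, the calculation finds a C1-O8 bond order of 1.32. As for the electrons, the substrate has given up charge at the saddle point, and the fluorobenzyl bromide has taken up charge at the transition state.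

That leaves the height. On energies, gas-phase electronic energy is meant, measured from the complex of the two partners, where nothing else is named. The geometries and energies stem from a neural network potential named OrbMol v2. For this step the calculation arrives at a barrier that comes to 13.2 kcal/mol. The barrier comes from one starting conformer. The potential was trained to match ωB97M-V in def2-TZVPD.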